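In `COC[C:2]#[N+:6][N-:5][C:10]1=[C:1]([CH3:8])CCCC1>>COC/[CH:2]=[N:6]/[N:5]=[C:10]1/CCCC[C:1]1=[CH2:8]` the bond to be made is H8-C2 and the bond to be broken is H8-C8. The step drawn here, read from left to right, is a [1,6] shift of hydrogen from a methyl group, cis to the dipole on the far carbon of the vinyl group, to the nitrile carbon of an N-vinyl nitrile imine, giving an azine. This shift is one of two rival steps of this nitrile imine, and this calculation does not show it to beat the other, ring closure to a 4H-pyrazole. On the left stands the nitrile imine: C2 carries a methoxymethyl group and no hydrogen, and it is drawn with a triple bond to N6, which bears a formal positive charge. N6 is bonded to N5, which bears a formal negative charge and is bonded in turn to C10. C10 belongs to a six-membered carbocycle and is double-bonded to its ring neighbour C1. C1 carries the methyl group C8, and H8 is one of the three hydrogens on C8. On the right stands the azine, a neutral molecule with no formal charges. H8 has passed from C8 to C2, which carries it beside the methoxymethyl group, and N6-C2 is drawn as a double bond. C10-N5 rises to a double bond, and the ring bond C1-C10 drops to a single bond. C8-C1 rises to a double bond, and C8 is a methylene end on the ring. The geometries come from B3LYP-D3(BJ)/def2-SVP and stay the same at both levels; electronic energies in the gas phase are used throughout; a reaction energy is the difference between the reactant and the product, each at its lowest located minimum. The reaction energy of this step is -20.2 kcal/mol at M06-2X/def2-TZVP, -23.5 kcal/mol at ωB97M-V/def2-TZVP; the shift is -3.3 kcal/mol. In this class, with 99 steps counted, the same change of level shifts the reaction energy by -3.7 kcal/mol in the median, by -5.1 kcal/mol to -2.9 kcal/mol in eight of ten; this step, one of those counted, lies inside that span. With a further step of this class in hand, take 3.7 kcal/mol off its reaction energy at M06-2X/def2-TZVP to estimate the one at ωB97M-V/def2-TZVP, give or take 1.4 kcal/mol, that span's farthest reach from its median; what the margin covers is the shift's spread among the counted steps, not the error of either level. Worked on this step, -20.2 kcal/mol less 3.7 kcal/mol makes -23.9 kcal/mol, where ωB97M-V/def2-TZVP gives -23.5 kcal/mol; the difference, 0.4 kcal/mol, is inside the margin; without the median shift the two values lie 3.3 kcal/mol apart.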